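Look at the groups first: in `CC(C)(C)[C:1]([CH:8]=[CH2:2])=[CH2:9].N#C[C:5]#[CH:6]>>CC(C)(C)[C:1]1=[CH:8][CH2:2][CH:6]=[C:5](C#N)[CH2:9]1` a tert-butyl group sits on C1, and in `C[C:1]([CH:8]=[CH2:2])=[CH2:9].N#C[C:5]#[CH:6]>>C[C:1]1=[CH:8][CH2:2][CH:6]=[C:5](C#N)[CH2:9]1` a methyl group sits on C1. The partner in both reactions is `[CH:6]#[C:5]C#N`, with its cyano group on C5 and a hydrogen on C6. Two bonds form, C2-C6 and C9-C5, and a six-membered ring closes. C8-C1 rises to a double bond, C1-C9 and C2-C8 drop to single bonds, and C5-C6 drops from a triple to a double bond. C1 takes part in neither new bond, but it is joined directly to C9, the diene end that bonds to C5.

The forecaster expected both alkyl groups to act as mild donors of near equal strength, with any small electronic edge going to tert-butyl. A diene would have to reach its s-cis form to react, and part of the barrier would be the cost of that twist. The forecaster reasoned that a tert-butyl group on C1 would push the diene toward that reactive shape and spare much of the cost. The forecaster judged that the group could rotate clear of the cyano group and that any interference should be slight. The forecaster concluded that the tert-butyl member would have the lower barrier, and it guessed a size for the gap.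

Energies are given in electronic energy at ωB97M-V/def2-TZVP//B3LYP-D3(BJ)/def2-SVP in the gas phase and a barrier is counted from the separated molecules, unless something else is named. On the order of the two members, the blind forecast that the tert-butyl member would have the lower barrier holds: the barrier in electronic energy above the separated molecules at ωB97M-V/def2-TZVP//B3LYP-D3(BJ)/def2-SVP in the gas phase for the methyl member, 20.0 kcal/mol, is higher than that for the tert-butyl member, 16.5 kcal/mol. In the calculation, the barrier in electronic energy above the separated molecules at ωB97M-V/def2-TZVP//B3LYP-D3(BJ)/def2-SVP in the gas phase of the tert-butyl member lies 3.5 kcal/mol below that of the methyl member. The blind forecast of 2.0 kcal/mol for the gap by which the tert-butyl member would lie below the other, both barriers taken in electronic energy above the separated molecules at ωB97M-V/def2-TZVP//B3LYP-D3(BJ)/def2-SVP in the gas phase, came out 1.5 kcal/mol too small, which counts as a hit.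

Now the transition states, where the reacting atoms form a ring of six in each member. The bond orders are of Wiberg's kind, in the IAO basis and the charges are IAO charges, at B3LYP-D3(BJ)/def2-SVP. The group stands on C1, next to C9. The bond to ask about now is C9-C5. Seen from that bond, C9-C5 at the transition state of the tert-butyl member, 2.49 Å, is longer than C2-C6, 2.14 Å. Turning to methyl, C2-C6 at the transition state of the methyl member, 2.13 Å, is shorter than C9-C5, 2.51 Å. Bond by bond, at the transition state of the tert-butyl member, C9-C5 is less advanced than C2-C6, and at the transition state of the methyl member, C2-C6 is further along than C9-C5. Across the pair, the two members are about the same in the C2-C6 distance, the C9-C5 distance, the charge on C2, the charge on C9, the charge on C6 and the charge on C5, all at the transition state. As for the place on the path, the transition state is early in both members.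

Then comes the end of the step, the ring product: the reaction energy in electronic energy between the separate, relaxed molecules of the two sides at ωB97M-V/def2-TZVP//B3LYP-D3(BJ)/def2-SVP in the gas phase for the tert-butyl member, -70.8 kcal/mol, is lower than that for the methyl member, -69.0 kcal/mol. Last, the two barriers again, with the method used for the geometries: the barrier in electronic energy above the separated molecules at B3LYP-D3(BJ)/def2-SVP in the gas phase for the methyl member, 13.8 kcal/mol, is higher than that for the tert-butyl member, 9.6 kcal/mol.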